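How high is the barrier in the step `[c:3]1c2[C@@H]3[C@@H](CO)[C@@H](C(c4cc(O)c(cc43)O)=O)Cc2cc(OC)c1OC[CH:5]=[CH2:8]>>C1[C@@H:5]([c:3]2c(c(cc3C[C@@H]4C(=O)c5c(cc(O)c(O)c5)[C@@H]([C@H]4CO)c32)OC)O1)[CH2:8]`? The reaction is a five-membered ring closure by an aryl radical onto an allyl group. The structures give the bonds at stake. The radical centre C3 is an aryl carbon with no hydrogen. One of its ring neighbours carries an oxygen, and this oxygen carries a methylene group joined to C5, the inner carbon of the double bond C8-C5; C8 is the terminal methylene carbon. The other ring neighbour of C3 carries a methine carbon of the fused framework, and a methoxy group stands on the ring next to the oxygen-bearing carbon. One bond forms, C5-C3, and C8-C5 falls to a single bond; in the product the radical centre is C8. Two questions remain open from the drawing alone. How far apart are C5 and C3 in the transition state? How much longer is C8-C5 there than in the reactant? The open-chain structure has C8-C5 of length 1.32 Å at the start of the path. The saddle point shows C5-C3 of length 2.35 Å in the transition structure and C8-C5 at 1.34 Å in the transition structure. The ring-closed structure has C5-C3 of length 1.53 Å at the path's product end and C8-C5 at 1.48 Å at the path's end. What remains is the energy. For the energies, numbers mean gas-phase free energy (298 K and 1 atm, Grimme's treatment of low modes), measured from the minimum at the start of the path. The origin of both geometries and energies is OrbMol v2 (a neural network potential). In the calculation this step has a 3.0 kcal/mol barrier. Where does the step finish? The ring closure carries a reaction energy that comes to -32.6 kcal/mol between the two end minima. One starting conformer lies behind the barrier. The potential was fitted to ωB97M-V/def2-TZVPD.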